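`Br[C:6](=[CH2:9])[N-:3][N+:4]#[C:7]c1ccccc1`

A phenyl ring sits on C7 and a bromine atom sits on C6 in the reaction `Br[C:6](=[CH2:9])[N-:3][N+:4]#[C:7]c1ccccc1>>Br[C:6]1=[N:3][N:4]=[C:7](c2ccccc2)[CH2:9]1`. The step drawn here, read from left to right, is a 1,5-electrocyclisation of an N-vinyl nitrile imine. The reactant `Br[C:6](=[CH2:9])[N-:3][N+:4]#[C:7]c1ccccc1` is an open chain of five atoms, running C9, C6, N3, N4, C7, with one substituent on C6 and one on C7. C9 is a methylene end: it carries two hydrogen atoms and is joined to C6 by a double bond. C6 carries the bromine atom and links the vinyl unit to N3. N3 has two neighbours, C6 and N4, carries no hydrogen and bears the formal negative charge. N4 bears the formal positive charge and is joined to C7 by a triple bond. C7 has two neighbours, N4 and a carbon atom of the unsubstituted phenyl ring.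

The two ends of the chain are C9 and C7, and these are the atoms that become bonded. C7-C9 forms, and it is the one bond that forms in this step. As drawn, no bond breaks, no group leaves and no hydrogen atom changes its place. The other three changes lie along the chain. C6-C9 drops to a single bond. N3-C6 rises to a double bond. C7-N4, a triple bond in the reactant, is a double bond in the product. The product `Br[C:6]1=[N:3][N:4]=[C:7](c2ccccc2)[CH2:9]1` holds a new ring of five atoms, closed by C7-C9. In it, C9 is a ring methylene between C6 and C7, C6 still bears the bromine atom, C7 still bears the phenyl ring, and each nitrogen atom is neutral as drawn.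

Both barriers count from the reactant at its lowest located minimum, at B3LYP-D3(BJ)/def2-SVP in the gas phase, with geometries and harmonic frequencies of that level; in this class one molecule passes through the saddle point. Zero-point energy is what a molecule's vibrations keep at absolute zero; a barrier takes in its change from starting point to saddle point. A correction of -0.6 kcal/mol leads from 20.5 kcal/mol in electronic energy to 19.9 kcal/mol with zero-point energy. Four in five of 99 counted reactions of the class show a correction from -0.8 kcal/mol to -0.5 kcal/mol, median -0.7 kcal/mol. A margin of 0.2 kcal/mol around the electronic barrier less 0.7 kcal/mol took in at least four in five of these reactions: keep it for a further reaction. Here: 20.5 kcal/mol less 0.7 kcal/mol leaves 19.8 kcal/mol, against 19.9 kcal/mol computed: 0.1 kcal/mol apart, inside the margin.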